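The forecaster could see the structures, the bonds that change, the level and the medium. It could see no number from the calculation. So I start where it started, with the drawing.

Here is the step: `CC/[CH:8]=[N+:1](\C)[CH2-:5].CO/[CH:2]=[CH:3]/C>>CC[C@H:8]1[N:1](C)[CH2:5][C@H:2](OC)[C@H:3]1C`.

The step drawn here, read from left to right, is a 1,3-dipolar cycloaddition of an azomethine ylide to an alkene.

Partner A is `[CH2-:5]/[N+:1](C)=[CH:8]/CC`, which bears N1, C5 and C8, and partner B is `C/[CH:3]=[CH:2]/OC`, which bears C2 and C3.

I fix the atoms in my head. N1 carries a methyl group and a formal positive charge. C8 is double-bonded to N1 and bears an ethyl group. C5 is a methylene end with a formal negative charge. Now partner B. C2 bears a methoxy group. C3 bears a methyl group. A double bond joins the two.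

Two bonds must form: C8-C3 and C5-C2. Each joins a carbon of partner A to a carbon of partner B. C8-N1 drops to a single bond. C3-C2 drops to a single bond. I count the product ring: N1, C5, C2, C3, C8. Five atoms. The ethyl group stays on C8, the methoxy group on C2 and the methyl group on C3. N1 keeps its methyl group and ends neutral. I commit to that reading and turn to the forecast.

The forecaster pictured partner A as a system with a high-lying filled orbital. It reasoned that such a partner would prefer an electron-poor alkene. The forecaster judged partner B to be electron-rich, with its methoxy and methyl groups pushing up its orbitals. It thought the orbital match would therefore be poor. It reasoned that the substituents on C3 and C8 would add to the barrier. It expected a barrier well clear of the very low values seen with activated alkenes.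

Now the lengths. The forecaster reasoned that C5 was the most electron-rich carbon of partner A. It reasoned that C2 was the end of the alkene best able to accept charge. It expected C5-C2 to be the shorter forming bond. It expected the bond between the two substituted carbons to be the longer one. The forecaster judged that both bonds would still be long at the saddle point. It concluded that the transition state would be early.

That is the whole forecast. Now I need an energy scale. Unless the sentence names something else, read every energy as electronic energy with zero-point energy at ωB97M-V/def2-TZVP on geometries from B3LYP-D3(BJ)/def2-SVP in the gas phase and every barrier as measured from the separated molecules. The transition state computed for this step is the endo one; the exo one lies lower in energy. Endo and exo go by the alkene's methyl group here, and not by its ether group.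

How high is the pass? On the geometries optimised at B3LYP-D3(BJ)/def2-SVP, the saddle point's and those of the minima on both sides, the barrier in electronic energy with zero-point energy above the separated molecules in the gas phase comes to 2.0 kcal/mol at ωB97X-D/6-311+G(d,p), 3.4 kcal/mol at ωB97X-D/def2-TZVP and 2.1 kcal/mol at ωB97M-V/def2-TZVP. The blind forecast of 16.0 kcal/mol for the barrier in electronic energy with zero-point energy above the separated molecules at ωB97M-V/def2-TZVP//B3LYP-D3(BJ)/def2-SVP in the gas phase came out 13.9 kcal/mol too high.

Beyond the pass stands the product, with a reaction energy of -69.7 kcal/mol between the separate, relaxed molecules of the two sides, in electronic energy with zero-point energy at ωB97M-V/def2-TZVP//B3LYP-D3(BJ)/def2-SVP in the gas phase.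

I check the medium once. Going from the gas phase to the SMD (solvation model based on density) continuum model of acetonitrile at B3LYP-D3(BJ)/def2-SVP, in electronic energy, raises the barrier, counted from the separated molecules, by 1.9 kcal/mol.

Next I set out the frontier orbitals. On my ladder go the HOMO of partner A at -4.0 eV at B3LYP-D3(BJ)/def2-SVP and the LUMO of partner A at 0.0 eV at B3LYP-D3(BJ)/def2-SVP. Beside them go the HOMO of partner B at -5.8 eV at B3LYP-D3(BJ)/def2-SVP and the LUMO of partner B at 0.9 eV at B3LYP-D3(BJ)/def2-SVP. The gap from the HOMO of partner A to the LUMO of partner B at B3LYP-D3(BJ)/def2-SVP, 4.8 eV, is smaller than the gap from the HOMO of partner B to the LUMO of partner A at B3LYP-D3(BJ)/def2-SVP, 5.8 eV.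

Now the saddle point itself. What shape does the path have? The path runs in one stage, and the calculation locates a single imaginary frequency of 297i cm-1.

I take C8-C3 next. The optimised structure has C8-C3 at 2.41 Å at the transition state. The forecast of 2.40 Å for C8-C3 came out 0.01 Å too short, which counts as a hit.

Then C5-C2. Here the geometry has C5-C2 at 2.53 Å. The forecast of 2.22 Å for C5-C2 came out 0.31 Å too short. The guess that C5-C2 would be the shorter forming bond does not hold: it is the longer of the two.

Now one definition. By bond order is meant the Wiberg bond order in the IAO basis, by charge the IAO charge, at B3LYP-D3(BJ)/def2-SVP.

Charge comes next. Partner A has given up 0.08 e of charge at the transition state, and partner B has taken up 0.08 e of charge at the transition state.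

What about the bonds of the starting molecules? The saddle point shows a C8-N1 bond order of 1.33 at the transition state and a C3-C2 bond order of 1.59. And the new bonds? The same structure shows a C8-C3 bond order of 0.25 and a C5-C2 bond order of 0.24. On average the two forming bonds stand at 23% of their change in bond order. The blind forecast that the transition state would be early holds: the saddle point is early.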